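`N#Cc1ccc([N:1]=[N+:9]=[N-:4])cc1.O=C[CH:3]=[CH2:2]>>N#Cc1ccc([N:1]2[N:9]=[N:4][C@@H:3](C=O)[CH2:2]2)cc1`

`N#Cc1ccc([N:1]=[N+:9]=[N-:4])cc1.C[CH:3]=[CH2:2]>>C[C@H:3]1[N:4]=[N:9][N:1](c2ccc(C#N)cc2)[CH2:2]1`

Each of the two reactions drawn here, read from left to right, is a 1,3-dipolar cycloaddition of an azide to an alkene.

Both reactions start from the same azide: a benzene ring with a cyano group at one end and the three-nitrogen azide chain at the opposite end. N1 is the chain nitrogen bound to the ring, N9 is the central nitrogen and N4 is the terminal one. The partner in both is a three-carbon alkene. Its terminal methylene carbon is C2, and its other alkene carbon, which bears one hydrogen, is C3. Two bonds form in each reaction: N1-C2 and N4-C3. Nothing leaves in the drawing. C2-C3 drops to a single bond, N1-N9 drops to a single bond, and the formal charges of the azide are gone in the product. The formyl member pairs the azide with acrolein, the methyl member with propene. That is the one change between them: C3 carries a formyl group in the formyl member and a methyl group in the methyl member. This group stands directly on an atom that gains a bond, and none of its own bonds form or break. Each product is a five-membered ring of N1, N9, N4, C3 and C2, with N9 and N4 joined by a double bond. The aryl ring stays on N1, and C3, still carrying its group and one hydrogen, is now a stereocentre.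

Each structure is the one optimised at B3LYP-D3(BJ)/def2-SVP, whatever the level of its energy; which barrier is the lower is said only for gaps over 1.0 kcal/mol; every barrier below is an electronic energy in the gas phase; the zero of both barriers is the separated molecules.

For the formyl member the barrier at B3LYP-D3(BJ)/def2-SVP is 10.9 kcal/mol, for the methyl member it is 13.1 kcal/mol: the two lie 2.2 kcal/mol apart, and the formyl member has the lower barrier.

The formyl member's barrier stands at 17.2 kcal/mol and the methyl member's at 19.6 kcal/mol at ωB97M-V/def2-TZVP; the formyl member's is the lower by 2.4 kcal/mol.

Set against B3LYP-D3(BJ)/def2-SVP, ωB97M-V/def2-TZVP moves the formyl member's barrier by +6.3 kcal/mol and the methyl member's by +6.5 kcal/mol; the gap, the methyl member's barrier less the formyl member's, goes from +2.2 kcal/mol to +2.4 kcal/mol: a move of 0.2 kcal/mol.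

For the 490 pairs counted in this class, which 505 reactions make up, a single barrier moves by a median of 6.2 kcal/mol, the gap of a pair by a median of 0.4 kcal/mol, signs left aside; eight of ten gaps stay within 0.8 kcal/mol; the order that is called at B3LYP-D3(BJ)/def2-SVP, in 278 pairs, stands at ωB97M-V/def2-TZVP in 240, is turned round in none and is too close to call in 38; this pair is one of those counted.

Should a further pair of this class come up, what the gap is at B3LYP-D3(BJ)/def2-SVP serves as the estimate at ωB97M-V/def2-TZVP, and eight of ten stay within 0.8 kcal/mol of that; the barriers themselves move at least twice as far: 6.2 kcal/mol in the median against 0.4 kcal/mol; these numbers leave aside how near either level comes to the truth.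

This pair's gap moves by 0.2 kcal/mol, within the allowance of 0.8 kcal/mol; the order of the two holds, with the formyl member the lower at B3LYP-D3(BJ)/def2-SVP as at ωB97M-V/def2-TZVP.

How often such an estimate holds was counted on some computed cases of the class; for further cases it may hold less often.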